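How far along its path does the saddle point of this step lie, and does the step go with the others of its class?

Let us start with what the drawing shows at the reacting atoms: `CC(C)[C:4](C)=[C:6]=O.FC(F)[CH:9]=[O:8]>>CC(C)[C@:4]1(C)[C:6](=O)[O:8][C@@H:9]1C(F)F`. On the left stand two molecules. C4 of the ketene `C[C:4](=[C:6]=O)C(C)C` carries a methyl group and an isopropyl group, and a double bond joins it to C6. C6 carries no substituent: its neighbours are C4 and the oxygen of its own double bond. The branch point of the isopropyl group, with its two methyl groups, stands directly next to C4. In the partner `[O:8]=[CH:9]C(F)F`, C9 carries one hydrogen and a difluoromethyl group, and a double bond joins it to O8. The two fluorines stand on the carbon next to C9, and O8 has no neighbour but C9.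

The step drawn here, read from left to right, is a [2+2] cycloaddition of a ketene with a carbonyl compound to a beta-lactone.

Now take the step bond by bond. Two bonds form, C4-C9 and C6-O8. C4-C6 drops to a single bond, and C9-O8 drops to a single bond. No bond breaks outright. The new bond C4-C9 links the carbon with the methyl and isopropyl groups to the carbon with the difluoromethyl group, so the two substituted carbons become neighbours. The new bond C6-O8 links the carbon of the ketene's carbonyl group to the oxygen of its partner.

The product `CC(C)[C@:4]1(C)[C:6](=O)[O:8][C@@H:9]1C(F)F` holds a four-membered ring. Going round it, we meet C4, C6, O8, C9 and then C4 again. C6 keeps its oxygen outside the ring, and with O8 it makes up the ester group of the product. C4 now has four carbon neighbours: the methyl carbon, the isopropyl carbon, C6 and C9. C9 has the hydrogen, the difluoromethyl group, O8 and C4. Both atoms are drawn as stereocentres with a defined configuration.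

That is all the drawing can tell us. For the saddle point we turn to the path traced from it down to both ends.

Counted from the complex of the two partners, the energies are electronic, at B3LYP-D3(BJ)/def2-SVP in the gas phase; how far a bond has come is measured by the share made of its change in Wiberg bond order from end to end of the path. 26.5 kcal/mol is the barrier, -32.3 kcal/mol the reaction energy. At the saddle point C4-C9 measures 2.02 Å (bond order 0.45) and C6-O8 measures 2.14 Å (bond order 0.23). On the mean the two forming bonds have come 34% of their way at the saddle point; the 342 steps of its class computed alike show a median of 34%, eight of ten between 29% and 41%: this step lies inside that span. Halved at the median of their reaction energies, -30.7 kcal/mol, these steps show a median of 32% at the saddle points of the more downhill half and of 36% in the other half: 4 points apart, the more downhill half the less far along, but step by step the tie is weak (a correlation of +0.33 between reaction energy and progress; under +0.50): in this class the two halves do not part clearly; this step is of the more downhill half. Beside two other classes computed alike, from the most downhill on, each with its median reaction energy and the median of how far the bonds have come at its saddle points: 120 steps of the kind an epoxidation of an alkene by a peracid (the Prilezhaev reaction): -52.6 kcal/mol, 28%; this step's own class, 342 steps: -30.7 kcal/mol, 34%; 44 steps of the kind a loss of carbon dioxide from a 1,3,4-oxathiazol-2-one to a nitrile sulfide: +8.6 kcal/mol, 62%. Within 7 points of the median of this step's class: there lie eight of ten or more of its steps, and so much a next step of the class has to allow for.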